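`CC[S@:9](=O)[O:2][CH2:6][C:1](C)=[CH2:7]`

The ring where the bonds change has five atoms, S9, O2, C6, C1 and C7, and the step to read them from is `CC[S@:9](=O)[O:2][CH2:6][C:1](C)=[CH2:7]>>CC[S:9](=O)([CH2:7][C:1](C)=[CH2:6])=[O:2]`. The step drawn here, read from left to right, is a [2,3] rearrangement of an allyl sulfinate to an allyl sulfone.

On the left, S9 carries the ethyl group, one doubly bonded oxygen and O2, and O2 carries the allyl chain through C6. On the right, that chain hangs on S9 by its other end. So C7-S9 forms and C6-O2 breaks. C1-C6 rises to a double bond, C7-C1 drops to a single bond, and O2-S9 rises to a double bond.

How high is the saddle point on this path? Which number do I write down when somebody asks for the barrier? Does it move with the kind of energy, with the level, with a continuum medium?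

Reminder for later: unless something else is named, barriers are counted from the reactant at its lowest located minimum and given in electronic energy, in the gas phase, at ωB97M-V/def2-TZVP//B3LYP-D3(BJ)/def2-SVP. Start with bare electronic energy, where the calculation gives a barrier that comes to 37.8 kcal/mol above the reactant at its lowest located minimum, in electronic energy at ωB97M-V/def2-TZVP//B3LYP-D3(BJ)/def2-SVP in the gas phase.

Now up the ladder of energy kinds. Zero-point energy is the next term, and with it the step has a barrier that comes to 36.5 kcal/mol above the reactant at its lowest located minimum, in electronic energy with zero-point energy at ωB97M-V/def2-TZVP//B3LYP-D3(BJ)/def2-SVP in the gas phase. Going from electronic energy to electronic energy with zero-point energy at B3LYP-D3(BJ)/def2-SVP in the gas phase lowers the barrier, counted from the reactant at its lowest located minimum, by 1.3 kcal/mol.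

The enthalpy of activation is the enthalpy difference between the saddle point and the reactant, meaning the electronic gap plus the zero-point, thermal and pressure-volume terms. For this step, that kind of energy shows a barrier that comes to 36.2 kcal/mol above the reactant at its lowest located minimum, in enthalpy at ωB97M-V/def2-TZVP//B3LYP-D3(BJ)/def2-SVP in the gas phase. Going from electronic energy to enthalpy at B3LYP-D3(BJ)/def2-SVP in the gas phase lowers the barrier, counted from the reactant at its lowest located minimum, by 1.6 kcal/mol.

Free energy is the next rung, and the harmonic treatment yields a barrier that comes to 37.1 kcal/mol above the reactant at its lowest located minimum, in free energy (harmonic, 1 atm) at ωB97M-V/def2-TZVP//B3LYP-D3(BJ)/def2-SVP in the gas phase. Going from electronic energy to free energy (harmonic, 1 atm) at B3LYP-D3(BJ)/def2-SVP in the gas phase moves the barrier, counted from the reactant at its lowest located minimum, by 0.7 kcal/mol: the two values count as about the same. The other standard state gives the entry a barrier that comes to 37.1 kcal/mol above the reactant at its lowest located minimum, in free energy (harmonic, 1 M) at ωB97M-V/def2-TZVP//B3LYP-D3(BJ)/def2-SVP in the gas phase.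

Then the low modes, where the step has a barrier that comes to 36.7 kcal/mol above the reactant at its lowest located minimum, in free energy (low modes after Grimme, 1 atm) at ωB97M-V/def2-TZVP//B3LYP-D3(BJ)/def2-SVP in the gas phase. Going from electronic energy to free energy (low modes after Grimme, 1 atm) at B3LYP-D3(BJ)/def2-SVP in the gas phase lowers the barrier, counted from the reactant at its lowest located minimum, by 1.1 kcal/mol. Back at the other standard state, the entry to keep is a barrier that comes to 36.7 kcal/mol above the reactant at its lowest located minimum, in free energy (low modes after Grimme, 1 M) at ωB97M-V/def2-TZVP//B3LYP-D3(BJ)/def2-SVP in the gas phase.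

Next, hold the structures and swap the level. In the calculation, keeping the structures of the saddle point and of the minima on both sides as B3LYP-D3(BJ)/def2-SVP gave them, the barrier in electronic energy above the reactant at its lowest located minimum in the gas phase is 36.8 kcal/mol at B3LYP-D3(BJ)/def2-SVP, 34.6 kcal/mol at B3LYP-D3(BJ)/6-31G(d), 42.9 kcal/mol at M06-2X/6-311+G(d,p), 31.9 kcal/mol at PBE0-D3(BJ)/def2-TZVP and 37.8 kcal/mol at ωB97M-V/def2-TZVP. Each of these can also be written against the geometry's own level. Going from B3LYP-D3(BJ)/def2-SVP to B3LYP-D3(BJ)/6-31G(d)//B3LYP-D3(BJ)/def2-SVP, in electronic energy in the gas phase, lowers the barrier, counted from the reactant at its lowest located minimum, by 2.2 kcal/mol. Going from B3LYP-D3(BJ)/def2-SVP to M06-2X/6-311+G(d,p)//B3LYP-D3(BJ)/def2-SVP, in electronic energy in the gas phase, raises the barrier, counted from the reactant at its lowest located minimum, by 6.1 kcal/mol. Going from B3LYP-D3(BJ)/def2-SVP to PBE0-D3(BJ)/def2-TZVP//B3LYP-D3(BJ)/def2-SVP, in electronic energy in the gas phase, lowers the barrier, counted from the reactant at its lowest located minimum, by 4.9 kcal/mol.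

The continuum media come last, one polar pair and one apolar pair of entries in my notes. Going from the gas phase to a conductor-like polarizable continuum model of acetonitrile at B3LYP-D3(BJ)/def2-SVP, in electronic energy, lowers the barrier, counted from the reactant at its lowest located minimum, by 3.0 kcal/mol. Going from the gas phase to the SMD (solvation model based on density) continuum model of acetonitrile at B3LYP-D3(BJ)/def2-SVP, in electronic energy, lowers the barrier, counted from the reactant at its lowest located minimum, by 2.5 kcal/mol. Going from the gas phase to a conductor-like polarizable continuum model of toluene at B3LYP-D3(BJ)/def2-SVP, in electronic energy, lowers the barrier, counted from the reactant at its lowest located minimum, by 1.6 kcal/mol. Going from the gas phase to the SMD (solvation model based on density) continuum model of toluene at B3LYP-D3(BJ)/def2-SVP, in electronic energy, lowers the barrier, counted from the reactant at its lowest located minimum, by 1.2 kcal/mol.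

Where does the step lead? The step has a reaction energy that comes to 3.7 kcal/mol between the minima at the two ends of the path, in electronic energy at B3LYP-D3(BJ)/def2-SVP in the gas phase. It also shows a reaction energy that comes to -10.5 kcal/mol between the minima at the two ends of the path, in electronic energy at ωB97M-V/def2-TZVP//B3LYP-D3(BJ)/def2-SVP in the gas phase.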